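Look at the molecule before you think about any energy. The starting structure is `O=[N+]([O-])[C:3](=[CH2:7])[CH2:2][CH2:5][C:8]([N+](=O)[O-])=[CH2:1]`, a chain of six carbon atoms with a methylene end on each side. Which groups sit on the reacting atoms? C3 carries a nitro group, and C8 carries the other one. C7 and C1 are the two terminal methylene carbons, and C2 and C5 are the two saturated carbons in the middle of the chain.

What has to happen? Written out, the step is `O=[N+]([O-])[C:3](=[CH2:7])[CH2:2][CH2:5][C:8]([N+](=O)[O-])=[CH2:1]>>O=[N+]([O-])[C:3]([CH2:7][CH2:1][C:8]([N+](=O)[O-])=[CH2:5])=[CH2:2]`. The bond C7-C1 forms. The bond C2-C5 breaks. C3-C2 rises to a double bond, and C5-C8 rises to a double bond. C7-C3 drops to a single bond, and C8-C1 drops to a single bond. Compare the two sides and you see that the product is the same molecule as the reactant, with the labels moved round.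

Where is the fork, then? The bonds are the same on both paths. The six reacting atoms form a ring of six at the transition state, and that ring can be a chair or a boat. These are the two names you will use from here on.

What would you say from the structures alone? A forecaster who saw no number reasoned as follows. The forecaster thought that a chair ring should already lie below a boat ring when no substituent is present. It reasoned that the chair would keep C3 and C8 apart, so that their nitro groups should scarcely meet. The forecaster pictured the boat as bringing C3 and C8 face to face, and it expected two polar nitro groups placed so close to repel each other. It argued that whatever the nitro groups do for the bonds in transit should be alike in both shapes and would cancel. The forecaster expected that the chair path would have the lower barrier, and it guessed that the nitro groups would widen the usual gap somewhat.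

Now you need energies, and a convention for them: what follows is electronic energy at ωB97M-V/def2-TZVP on geometries from B3LYP-D3(BJ)/def2-SVP in the gas phase wherever nothing else is named, with each barrier counted from the reactant at its lowest located minimum. As to which shape has which barrier, the blind forecast that the chair path would have the lower barrier holds: the barrier in electronic energy above the reactant at its lowest located minimum at ωB97M-V/def2-TZVP//B3LYP-D3(BJ)/def2-SVP in the gas phase on the boat path, 44.4 kcal/mol, is higher than that on the chair path, 30.0 kcal/mol. Set the two side by side and you find that the barrier in electronic energy above the reactant at its lowest located minimum at ωB97M-V/def2-TZVP//B3LYP-D3(BJ)/def2-SVP in the gas phase of the boat path lies 14.4 kcal/mol above that of the chair path. On the size of that gap, the blind forecast of 7.0 kcal/mol for the gap by which the chair path would lie below the other, both barriers taken in electronic energy above the reactant at its lowest located minimum at ωB97M-V/def2-TZVP//B3LYP-D3(BJ)/def2-SVP in the gas phase, came out 7.4 kcal/mol too small. Between these two shapes, the chair path is favoured over the boat path, of the paths computed.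

Does the energy of reaction tell the paths apart? Both lead to the same molecule, and the reaction energy in electronic energy between the separate, relaxed molecules of the two sides at ωB97M-V/def2-TZVP//B3LYP-D3(BJ)/def2-SVP in the gas phase on the chair path, 0.0 kcal/mol, and that on the boat path, 0.0 kcal/mol, are about the same.

What, then, sets the two transition states apart? To talk about bonds in transit you need one more convention: charges are IAO charges and bond orders are Wiberg bond orders in the IAO basis, at B3LYP-D3(BJ)/def2-SVP. Start with the place of each saddle point along its path: the transition state is central in both paths. Next, collect what the shapes share: the two paths are about the same in the mean share of their change in bond order that the two forming and breaking bonds have made, the charge on C7, the charge on C2, the charge on C5 and the charge on C1, all at the transition state. Now ask how evenly the six changing bonds move. Here the synchronicity at the boat transition state, 0.97, is larger than that at the chair transition state, 0.58. Within the chair you can name the two bonds concerned: at the chair transition state, C7-C1 is further along than C2-C5.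

One last question: how do the barriers look at the level of the geometries themselves? There the barrier in electronic energy above the reactant at its lowest located minimum at B3LYP-D3(BJ)/def2-SVP in the gas phase on the chair path, 22.9 kcal/mol, is lower than that on the boat path, 38.3 kcal/mol.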